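Which bonds have to be made and broken when `CC(=O)N(C)[CH2:3][CH2:9][O:2][CH:4]=[O:1]>>CC(=O)N(C)[CH:3]=[CH2:9].[O:2]=[CH:4][OH:1]` is read from left to right, and what sits at the reacting atoms? The step drawn here, read from left to right, is an ester pyrolysis (syn elimination of an acid from a carboxylic or carbonic ester). One bond has to be made, H3-O1, and two have to be broken, H3-C3 and C9-O2. The reactant `CC(=O)N(C)[CH2:3][CH2:9][O:2][CH:4]=[O:1]` is a formate ester on a two-carbon chain. Its carbonyl carbon C4 bears one hydrogen, the carbonyl oxygen O1 and the ester oxygen O2. O2 links C4 to C9, a methylene carbon that bears two hydrogens. C9 is bonded to C3, the second methylene carbon of the chain, and H3 is one of the two hydrogens on C3. C3 also bears the amide nitrogen, which carries a methyl group and an acetyl group and no hydrogen. H3 stands on the carbon next to the one that bears O2, and O1 is the oxygen that takes it up. The reacting atoms are H3, C3, C9, O2, C4 and O1, and at the saddle point they form a ring of six atoms. The acetyl group and the methyl group on nitrogen stay as drawn on both sides. In `[CH2:9]=[CH:3]N(C)C(C)=O`, C3-C9 rises to a double bond, C3 bears the amide nitrogen and one hydrogen, and C9 is a methylene end. In formic acid, `[O:2]=[CH:4][OH:1]`, O2-C4 rises to a double bond, C4-O1 drops to a single bond and O1 bears the former H3. Both barriers are electronic energies in the gas phase, counted from the reactant at its lowest located minimum, on geometries from B3LYP-D3(BJ)/def2-SVP. This step's barrier reads 59.6 kcal/mol at M06-2X/def2-TZVP and 56.9 kcal/mol at ωB97M-V/def2-TZVP, a move by -2.7 kcal/mol. The 151 steps of its class computed alike show -2.5 kcal/mol in the median for that change, eight of ten between -2.8 kcal/mol and -1.5 kcal/mol: this step lies inside that span. For a next step of this class computed alike: add the class's median to the barrier at M06-2X/def2-TZVP and allow for 1.0 kcal/mol: in eight of ten or more of these steps the sum lay that near the barrier at ωB97M-V/def2-TZVP. For this step too the sum came within the allowance: 57.1 kcal/mol, 0.2 kcal/mol from its barrier at ωB97M-V/def2-TZVP; taken as it is, the barrier at M06-2X/def2-TZVP misses that at ωB97M-V/def2-TZVP by 2.7 kcal/mol; this step is one of the 151 steps counted.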